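How far along its path does the saddle point lie in `c1coc([C@@H:1]([CH:9]=[CH2:2])[O:7][C:6]#[N:8])n1>>c1coc(/[CH:1]=[CH:9]/[CH2:2][N:8]=[C:6]=[O:7])n1`, and how does that stand among steps of the same class?

Start with the bonds that have to be made and broken: N8-C2 forms and O7-C1 breaks. As drawn, from left to right, this step is a [3,3]-sigmatropic rearrangement of an allylic cyanate or thiocyanate to an isocyanate or isothiocyanate.

Now read the reactant atom by atom. C1 is a stereocentre as drawn, and it carries four different things: a hydrogen, the oxygen O7, the vinyl carbon C9 and a five-membered oxazole ring, attached through the ring carbon that lies between the ring oxygen and the ring nitrogen. O7 is joined to C1 on one side and to C6 on the other, and C6 ends in a triple bond to N8, so O7 carries a cyano group. C9 carries one hydrogen and is double-bonded to C2, and C2 is a methylene end with two hydrogens.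

Turn to the product. N8 is now attached to C2, and the chain N8, C6, O7 is an isocyanate group, with O7 bonded to C6 alone. C2 is still a methylene, held by single bonds to N8 and C9. C1 carries the oxazole ring and one hydrogen and is double-bonded to C9, and that double bond is drawn trans. As drawn, C1 is no longer a stereocentre.

Four bonds change order in the same step. C6-O7 rises to a double bond. C1-C9 rises to a double bond. N8-C6 drops from a triple to a double bond. C9-C2 drops to a single bond.

Now follow the atoms round: C1, C9, C2, N8, C6, O7 and back to C1. At the saddle point these reacting atoms form a ring of six atoms. The oxazole ring stands outside that set of atoms, attached to C1. Among the three carbons C1, C9 and C2, it is the one group other than hydrogen: C1, the carbon that parts with oxygen, bears it, while C9 and C2, the carbon that takes up nitrogen, bear hydrogens alone.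

A bond's progress is the share made of its change in Wiberg bond order from end to end of the path; the energies, electronic, in the gas phase, at B3LYP-D3(BJ)/def2-SVP, count from the minimum at the reactant end of the path. The step has a barrier of 8.0 kcal/mol and a reaction energy of -37.7 kcal/mol. At the saddle point N8-C2 measures 2.71 Å (bond order 0.10) and O7-C1 measures 1.97 Å (bond order 0.38). 31%: so far, on the mean, the two forming and breaking bonds have come at the saddle point; over 162 steps of the class, computed alike, the median is 38%, and the middle eight tenths run from 34% to 41%: this step lies under the lower end of that span. These steps split at their median reaction energy, -29.8 kcal/mol: the more downhill half has its saddle points at a median of 36%, the other half at 40%: in this class the bonds have come less far at the saddle points of the more downhill steps; this step is of the more downhill half. Its class beside two others computed alike, in the order of their median reaction energies; each gives that median and the median of how far the bonds have come at the saddle points: 67 steps of the kind a diimide reduction of an alkyne: -89.5 kcal/mol, 15%; this step's own class, 162 steps: -29.8 kcal/mol, 38%; 408 steps of the kind a cheletropic loss of sulfur dioxide from a 3-sulfolene to a diene: +1.1 kcal/mol, 54%. For steps of this kind the more reliable ωB97M-V/def2-TZVP puts the reaction energy about 6 kcal/mol higher than B3LYP-D3(BJ)/def2-SVP does, which would make it about -32 kcal/mol for this step. ωB97M-V/def2-TZVP also gives this step a barrier of 14.6 kcal/mol. At ωB97M-V/def2-TZVP the median reaction energy for this step's class would be about -24 kcal/mol in place of -29.8 kcal/mol. At ωB97M-V/def2-TZVP the median reaction energy for the cheletropic loss of sulfur dioxide from a 3-sulfolene to a diene would be about +14 kcal/mol in place of +1.1 kcal/mol.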